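`COC(=O)OC[C:4](COC(=O)OC)=[O+:5][O-:3].[OH2:1]`

C4-O1 forms, O3-H1 forms and O1-H1 breaks in this reaction as drawn: `COC(=O)OC[C:4](COC(=O)OC)=[O+:5][O-:3].[OH2:1]>>COC(=O)OC[C:4](COC(=O)OC)([O:5][OH:3])[OH:1]`. The step drawn here, read from left to right, is an addition of the O-H bond of a single water or alcohol molecule across a carbonyl oxide, computed in the gas phase.

Two molecules stand on the left side. One is the carbonyl oxide `COC(=O)OC[C:4](COC(=O)OC)=[O+:5][O-:3]`, whose central carbon C4 is doubly bonded to O5. O5 is bonded in turn to the terminal oxygen O3. As drawn, O5 carries a formal plus charge and O3 a formal minus charge. The other molecule is a single water, `[OH2:1]`, whose oxygen O1 bears H1 and one further hydrogen.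

Besides O5, C4 carries two identical arms and bears no hydrogen of its own. Each arm starts with a methylene group, which is joined through an oxygen to a carbonate carbon, and each carbonate ends in a methoxy group.

One molecule stands on the right side: `COC(=O)OC[C:4]([OH:1])(COC(=O)OC)[O:5][OH:3]`. The water oxygen O1 now sits on C4 as a hydroxyl group, with the further hydrogen as its own. H1 leaves O1 and passes to O3, which becomes the end of a hydroperoxy group on C4, running from O5 through O3 to H1. C4-O5 drops to a single bond, and the formal charges on O5 and O3 are gone. C4 now has four single bonds, to O1, to O5 and to the two methylene carbons of the arms.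

All energies are electronic energies in the gas phase; the geometries come from B3LYP-D3(BJ)/def2-SVP and stay the same at both levels; each reaction energy is taken between the separate, relaxed molecules of the two sides. This step's reaction energy is -50.4 kcal/mol at M06-2X/def2-TZVP and -48.5 kcal/mol at ωB97M-V/def2-TZVP: a shift of +1.9 kcal/mol. In this class, with 95 steps counted, the median shift is +1.6 kcal/mol, with eight of ten between +0.5 kcal/mol and +2.2 kcal/mol; among those counted, this step lies inside that span. As to a further step of the class, add 1.6 kcal/mol to the value at M06-2X/def2-TZVP, and the result estimates that step's reaction energy at ωB97M-V/def2-TZVP, with a margin of 1.1 kcal/mol (how far that span reaches from its median); the margin tells how well the one level can stand in for the other in this class, not how accurate either is. On this step: -50.4 kcal/mol plus 1.6 kcal/mol gives -48.8 kcal/mol, where ωB97M-V/def2-TZVP gives -48.5 kcal/mol, a gap of 0.3 kcal/mol, inside the margin.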